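`FC(F)(F)[C:4]1=[C:6](C(F)(F)F)[C@:7]2(c3ccccc3Cl)O[C@H:5]1[CH:8]=[CH:2]2`

Start with the drawing, as you would at the bench with a new adduct. C7 is a bridgehead carbon that carries the ortho-chlorophenyl ring and the bridging oxygen. C5 is the other bridgehead, tied to the same oxygen, and it carries a hydrogen. Next to them sit C6 and C4, joined by a double bond, each with a trifluoromethyl group. The other bridge, C2 and C8, is a plain double bond with a hydrogen on each carbon. The step as drawn is `FC(F)(F)[C:4]1=[C:6](C(F)(F)F)[C@:7]2(c3ccccc3Cl)O[C@H:5]1[CH:8]=[CH:2]2>>FC(F)(F)[C:4]#[C:6]C(F)(F)F.Clc1ccccc1-[c:7]1o[cH:5][cH:8][cH:2]1`. As drawn, from left to right, this step is a retro-Diels-Alder loss of an alkyne from a 7-oxanorbornadiene to a furan.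

Two bonds break, C7-C6 and C5-C4. C4 and C6 leave with their trifluoromethyl groups as `FC(F)(F)C#CC(F)(F)F`, and the rest of the bicycle stays behind as `Clc1ccccc1-[c:7]1[cH:2][cH:8][cH:5]o1`, with the chlorophenyl ring still on C7.

The forecaster reasoned that the two trifluoromethyl groups would weaken the bonds being broken, which should keep the barrier below that of a plain hydrocarbon case. The forecaster reasoned that the aryl group on C7 would carry partial radical or cationic character as that bridgehead came free. It expected C7-C6 to run ahead, with C5-C4 following. It pictured a single transition state, so the path should run in one stage. The forecaster judged that the furan ring would still be unformed at that point, so the transition state should sit midway between the two ends.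

Now the calculation, where energies are given in electronic energy at B3LYP-D3(BJ)/def2-SVP in the gas phase, unless something else is named, and a barrier is counted from the minimum at the reactant end of the path. The charges are IAO charges and the bond orders are of Wiberg's kind, in the IAO basis. The bonds to watch are C7-C6 and C5-C4: at 2% of the stretch of the path in which the bonds change the electronic energy at B3LYP-D3(BJ)/def2-SVP in the gas phase is 9.0 kcal/mol above the minimum at the reactant end of the path, with C7-C6 at 1.71 Å (bond order 0.84), C5-C4 at 1.58 Å (0.91).

Where does the transition state lie? The transition state comes at 46% of the stretch of the path in which the bonds change. The blind forecast that the transition state would be central does not hold: judged by how far the bond changes have come, the transition state is late.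

How high is that crest? The calculation puts the climb at a barrier of 29.0 kcal/mol in electronic energy above the minimum at the reactant end of the path at B3LYP-D3(BJ)/def2-SVP in the gas phase. Beside it stands a barrier of 35.9 kcal/mol in electronic energy above the minimum at the reactant end of the path at ωB97M-V/def2-TZVP//B3LYP-D3(BJ)/def2-SVP in the gas phase. As for the height, the blind forecast of 28.0 kcal/mol for the barrier in electronic energy above the minimum at the reactant end of the path at B3LYP-D3(BJ)/def2-SVP in the gas phase was 1.0 kcal/mol too low, which counts as a hit. The blind forecast that the path would run in one stage holds: the path has a single stage.

For the two breaking bonds, C7-C6 reaches half of its change at 33% of the stretch of the path in which the bonds change, and C5-C4 reaches half of its change at 43% of that stretch. The sequence comes next: the blind forecast that C7-C6 would change before C5-C4 along the path has the numbers leaning its way: they put C7-C6 ahead, though not by enough on every measure for a firm call.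

Back at the crest, the bonds to read are again C7-C6 and C5-C4: at 46% of the stretch of the path in which the bonds change the electronic energy at B3LYP-D3(BJ)/def2-SVP in the gas phase is 29.0 kcal/mol above the minimum at the reactant end of the path, with C7-C6 at 2.32 Å (bond order 0.29), C5-C4 at 2.04 Å (0.42). At 46% of that stretch the path is not yet at its end: the energy there lies 17.5 kcal/mol above the minimum at the product end of the path. The calculation closes with a reaction energy in electronic energy between the minima at the two ends of the path at B3LYP-D3(BJ)/def2-SVP in the gas phase that comes to 11.5 kcal/mol.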